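In the step `CO[C:8]1=[CH:4]C[CH:9]=[CH:1]1.CCC[CH:5]=[O:7]>>CCC[C@H:5]1[C@@H:9]2C[C@@H:4]([C:8](OC)=[CH:1]2)[O:7]1`, the diene carries a methoxy group on C8, directly next to C4, one of its two reacting carbons; the other reacting carbon, C9, bears a hydrogen and no substituent. The aldehyde carbon C5 carries the propyl group and a hydrogen, and it is doubly bonded to O7. The step drawn here, read from left to right, is a hetero-Diels-Alder reaction of a diene with a heterodienophile. C9-C5 and C4-O7 are the two new bonds. C5-O7, C9-C1 and C8-C4 each drop to a single bond, and C1-C8 rises to a double bond, on which the methoxy group then stands. The atoms C9, C1, C8, C4, O7 and C5 form a ring of six atoms at the transition state, which is endo, with propyl as the reference group.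

How high is the saddle point above the two separate molecules? And what becomes of that height when the kind of energy or the level changes? Unless something else is named, an energy here is an electronic energy at ωB97M-V/def2-TZVP on geometries from B3LYP-D3(BJ)/def2-SVP in the gas phase and a barrier is counted from the separated molecules. On this footing the step has a 24.7 kcal/mol barrier at ωB97M-V/def2-TZVP//B3LYP-D3(BJ)/def2-SVP in the gas phase, in electronic energy, above the separated molecules.

Zero-point energy is the first correction, and with it the step has a 26.9 kcal/mol barrier at ωB97M-V/def2-TZVP//B3LYP-D3(BJ)/def2-SVP in the gas phase, in electronic energy with zero-point energy, above the separated molecules. Enthalpy is the next kind of energy, where the step has a 26.1 kcal/mol barrier at ωB97M-V/def2-TZVP//B3LYP-D3(BJ)/def2-SVP in the gas phase, in enthalpy, above the separated molecules. Free energy comes next, and there the step faces a 40.0 kcal/mol barrier at ωB97M-V/def2-TZVP//B3LYP-D3(BJ)/def2-SVP in the gas phase, in free energy (harmonic, 1 atm), above the separated molecules. The treatment of low modes after Grimme gives each vibration an entropy between that of a harmonic oscillator and that of a free rotor, the closer to the rotor the softer the vibration, while zero-point energy and enthalpy stay harmonic. With this treatment the step faces a 40.6 kcal/mol barrier at ωB97M-V/def2-TZVP//B3LYP-D3(BJ)/def2-SVP in the gas phase, in free energy (low modes after Grimme, 1 atm), above the separated molecules. The standard state is the remaining choice, and the harmonic treatment then gives a 38.1 kcal/mol barrier at ωB97M-V/def2-TZVP//B3LYP-D3(BJ)/def2-SVP in the gas phase, in free energy (harmonic, 1 M), above the separated molecules. The treatment of low modes at that standard state gives a 38.7 kcal/mol barrier at ωB97M-V/def2-TZVP//B3LYP-D3(BJ)/def2-SVP in the gas phase, in free energy (low modes after Grimme, 1 M), above the separated molecules. On the level of the geometries, going from electronic energy to free energy (low modes after Grimme, 1 M) at B3LYP-D3(BJ)/def2-SVP in the gas phase raises the barrier, counted from the separated molecules, by 14.0 kcal/mol.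

Which values do other levels give for the same geometries? Level after level on the same structures (the saddle point and the minima on both sides, from B3LYP-D3(BJ)/def2-SVP), the barrier in electronic energy above the separated molecules in the gas phase reads 20.9 kcal/mol at B3LYP-D3(BJ)/def2-SVP, 18.1 kcal/mol at PBE0-D3(BJ)/def2-SVP, 20.3 kcal/mol at PBE0-D3(BJ)/def2-TZVP, 26.5 kcal/mol at ωB97X-D/def2-TZVP and 24.7 kcal/mol at ωB97M-V/def2-TZVP. Each of the others can be set against the level of the geometries. Taken in turn, in electronic energy in the gas phase, the change from B3LYP-D3(BJ)/def2-SVP to PBE0-D3(BJ)/def2-SVP//B3LYP-D3(BJ)/def2-SVP lowers the barrier, counted from the separated molecules, by 2.8 kcal/mol. Then, in electronic energy in the gas phase, the change from B3LYP-D3(BJ)/def2-SVP to PBE0-D3(BJ)/def2-TZVP//B3LYP-D3(BJ)/def2-SVP moves the barrier, counted from the separated molecules, by 0.6 kcal/mol: the two values count as about the same. Beside these, in electronic energy in the gas phase, the change from B3LYP-D3(BJ)/def2-SVP to ωB97X-D/def2-TZVP//B3LYP-D3(BJ)/def2-SVP raises the barrier, counted from the separated molecules, by 5.6 kcal/mol.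

The path ends at the product `CCC[C@@H]1O[C@H]2C[C@@H]1C=C2OC`. The step has a reaction energy of 2.6 kcal/mol at B3LYP-D3(BJ)/def2-SVP in the gas phase, in electronic energy, between the minima at the two ends of the path. It also has a reaction energy of -1.3 kcal/mol at ωB97M-V/def2-TZVP//B3LYP-D3(BJ)/def2-SVP in the gas phase, in electronic energy, between the minima at the two ends of the path.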